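`C[N:8]([C:7](N)=[O:4])[C@H:9](C)O`

The bonds that change in this rearrangement lie in a ring of four atoms, C9, N8, C7 and O4. In the reactant `C[N:8]([C:7](N)=[O:4])[C@H:9](C)O`, the carbon C9, which carries a methyl group and a hydroxyl group, is attached to the nitrogen N8. N8 bears a methyl group of its own and is joined to the carbonyl carbon C7, and C7 is double-bonded to O4 and holds an amino group. In the product `C/[N:8]=[C:7](\N)[O:4][C@H:9](C)O`, C9 sits on O4. C9-O4 forms and C9-N8 breaks. Within the same ring N8-C7 rises to a double bond and C7-O4 drops to a single bond. The whole change is a migration of C9 from one end of the three-atom unit N8, C7, O4 to the other, with the configuration at C9 drawn alike on both sides.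

The drawn structures leave three things open. Do the departure from nitrogen and the arrival at oxygen go together, or one after the other? Where on the path does the saddle point lie? And how high is the barrier for passing through so small a ring?

Two conventions are needed to follow the path. On energies: unless something else is named, an energy here is an electronic energy at B3LYP-D3(BJ)/def2-SVP in the gas phase, and a barrier is counted from the minimum at the reactant end of the path. On bonding: by bond order is meant the Wiberg bond order in the IAO basis.

At the reactant end the thing to look at is the distance from C9 to each of its two partners. In the calculation, at 2% of the stretch of the path in which the bonds change the electronic energy at B3LYP-D3(BJ)/def2-SVP in the gas phase is 13.9 kcal/mol above the minimum at the reactant end of the path, with C9-O4 at 2.60 Å (bond order 0.01), C9-N8 at 1.67 Å (0.82).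

The next place to inspect is the region beyond the saddle point, and for orientation the transition state comes at 64% of the stretch of the path in which the bonds change. What matters there is again how C9 stands between nitrogen and oxygen. The computed path shows that at 74% of the stretch of the path in which the bonds change the electronic energy at B3LYP-D3(BJ)/def2-SVP in the gas phase is 59.5 kcal/mol above the minimum at the reactant end of the path, with C9-O4 at 2.03 Å (bond order 0.42), C9-N8 at 2.45 Å (0.12).

The question of sequence has a direct reply from the bond orders followed over the whole path: along the path C9-N8 changes before C9-O4.

There remains the height of the climb. The top of the path corresponds to a barrier of 62.9 kcal/mol in electronic energy above the minimum at the reactant end of the path at B3LYP-D3(BJ)/def2-SVP in the gas phase. A single-point evaluation on the same geometries yields a barrier of 64.1 kcal/mol in electronic energy above the minimum at the reactant end of the path at ωB97M-V/def2-TZVP//B3LYP-D3(BJ)/def2-SVP in the gas phase.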